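`Fc1ccc([C@H:1]2[CH:8]=[CH:2][S:7]2)cc1>>Fc1ccc(/[CH:1]=[CH:8]/[CH:2]=[S:7])cc1`

`COC(=O)c1ccc([C@@H:1]2[CH:8]=[CH:2][S:7]2)cc1>>COC(=O)c1ccc(/[CH:1]=[CH:8]/[CH:2]=[S:7])cc1`

The two reactions drawn here belong to one class: read from left to right, each is a four-electron ring opening of a 2H-thiete.

One group differs between the two: the para substituent on the aryl ring, a fluorine atom in the 4-fluorophenyl member and a methoxycarbonyl group in the 4-(methoxycarbonyl)phenyl member. Each reactant holds a four-membered ring of three carbons and one sulfur. C1 is the saturated ring carbon, carrying one hydrogen and the aryl group, and it is bonded to S7 and to C8. C8 is double-bonded to C2, and C2 is bonded to S7, which closes the ring. In both reactions one bond breaks, S7-C1, and the ring opens. C8-C1 rises to a double bond, C2-C8 drops to a single bond, and S7-C2 rises to a double bond. The aryl ring stands directly on C1, an atom whose bond to sulfur breaks. The substituent that differs lies further off, on the aryl carbon para to the one attached to C1. Each product is an open chain, drawn E about C8-C1: the aryl group on C1, then C8, then C2, a thioaldehyde carbon double-bonded to S7.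

One set of geometries, from B3LYP-D3(BJ)/def2-SVP, serves both kinds of energy, and the harmonic frequencies come from there too; the barriers are given at B3LYP-D3(BJ)/def2-SVP, in the gas phase, all of them; gaps of 1.0 kcal/mol or less are left uncalled; both members' barriers are counted from the reactant at its lowest located minimum; zero-point-corrected means that the zero-point energy of the harmonic vibrations is added to the electronic energy.

In electronic energy, the 4-fluorophenyl member has a barrier of 14.0 kcal/mol and the 4-(methoxycarbonyl)phenyl member one of 15.2 kcal/mol: the 4-fluorophenyl member has the lower barrier, by 1.2 kcal/mol.

The barriers in the zero-point-corrected energy are 13.2 kcal/mol for the 4-fluorophenyl member and 14.3 kcal/mol for the 4-(methoxycarbonyl)phenyl member; the gap is 1.1 kcal/mol, and the lower barrier is the 4-fluorophenyl member's.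

From electronic energy to the zero-point-corrected energy the 4-fluorophenyl member's barrier moves by -0.8 kcal/mol and the 4-(methoxycarbonyl)phenyl member's by -0.9 kcal/mol; the gap, the 4-(methoxycarbonyl)phenyl member's barrier less the 4-fluorophenyl member's, goes from +1.2 kcal/mol to +1.1 kcal/mol: a move of 0.1 kcal/mol.

Across 114 counted pairs of 91 reactions in this class, a gap moves by 0.1 kcal/mol in the median where a barrier moves by 1.1 kcal/mol (sizes alone), and by 0.4 kcal/mol or less in eight pairs of ten; where the gap is called in electronic energy, in 72 pairs, the order holds in the zero-point-corrected energy in 71, turns in none and is too close to call in 1; the count takes in this pair too.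

Turning to a further pair of the class, the gap in the zero-point-corrected energy is estimated as the gap in electronic energy, plus or minus 0.4 kcal/mol in eight cases of ten; a barrier by itself moves by 1.1 kcal/mol in the median, at least twice as far as a gap (0.1 kcal/mol); what is counted is what the change of the kind of energy does to a pair's gap, not the error of the harmonic treatment.

For this pair the gap's move is 0.1 kcal/mol: within the 0.4 kcal/mol that covers eight cases of ten; the 4-fluorophenyl member has the lower barrier in electronic energy and in the zero-point-corrected energy alike: the order holds.

How often such an estimate holds was counted on some computed cases of the class; for further cases it may hold less often.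

With the geometries unchanged, a better level, ωB97M-V/def2-TZVP, gives electronic barriers of 21.6 kcal/mol for the 4-fluorophenyl member and 22.9 kcal/mol for the 4-(methoxycarbonyl)phenyl member.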